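`CC(C)(C)[C@H]1C[C@H:1]2[N:5]=[N:7][C@@H:6]1[CH:9]=[N:8]2`

Two bonds have to break, C6-N7 and N5-C1. In the bicyclic reactant `CC(C)(C)[C@H]1C[C@H:1]2[N:5]=[N:7][C@@H:6]1[CH:9]=[N:8]2`, C1 and C6 are the bridgeheads, and three bridges link them: the nitrogen pair N5 and N7, the unit of N8 and C9, and a two-carbon bridge. With C6-N7 and N5-C1 gone, the nitrogen pair departs as `[N:7]#[N:5]`. In the same step N7-N5 rises to a triple bond, C6-C9 rises to a double bond, C1-N8 rises to a double bond, and N8-C9 drops to a single bond. What stays behind is a six-membered ring with one nitrogen atom in it.

The two reactions differ in one group on the two-carbon bridge: tert-butyl in the reactant above, acetoxy in `CC(=O)O[C@H]1C[C@H:1]2[N:5]=[N:7][C@@H:6]1[CH:9]=[N:8]2`. This group stands on the ring carbon joined directly to C6. That carbon gains and loses no bond of its own, and a methylene carbon separates it from C1. The group sits next to an atom that loses a bond. What does this one change do to the barrier? Does it touch C6-N7 alone, or N5-C1 as well? Does the end of the step move with it?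

Unless something else is named, an energy here is an electronic energy at ωB97M-V/def2-TZVP on geometries from B3LYP-D3(BJ)/def2-SVP in the gas phase, and a barrier is counted from the reactant at its lowest located minimum. In the calculation, going from the tert-butyl member to the acetoxy member lowers the barrier in electronic energy above the reactant at its lowest located minimum at ωB97M-V/def2-TZVP//B3LYP-D3(BJ)/def2-SVP in the gas phase by 2.6 kcal/mol, from 12.9 kcal/mol to 10.3 kcal/mol.

Each transition state can now be examined bond by bond. The bond beside the group is C6-N7, and the bond beyond the methylene carbon is N5-C1. The optimised structures give both distances: N5-C1 at the transition state of the tert-butyl member, 1.81 Å, is shorter than C6-N7, 1.88 Å, and N5-C1 at the transition state of the acetoxy member, 1.78 Å, is shorter than C6-N7, 1.86 Å. By bond order is meant the Wiberg bond order in the IAO basis, at B3LYP-D3(BJ)/def2-SVP. How do the two members compare at this point? Set side by side, the two members are about the same in the C6-N7 distance, the N5-C1 distance, the share of its change in bond order that C6-N7 has made and the share of its change in bond order that N5-C1 has made, all at the transition state. And how evenly do the two bonds go within each member? At the transition state of the tert-butyl member, C6-N7 and N5-C1 are about equally far along, and at the transition state of the acetoxy member, C6-N7 and N5-C1 are about equally far along.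

The step ends in the ring `CC(C)(C)[C@@H]1C=CN=CC1` for one member and `CC(=O)O[C@@H]1C=CN=CC1` for the other, each beside the departed nitrogen. For these two ends, the calculation finds that the reaction energy in electronic energy between the separate, relaxed molecules of the two sides at ωB97M-V/def2-TZVP//B3LYP-D3(BJ)/def2-SVP in the gas phase for the tert-butyl member, -34.1 kcal/mol, and that for the acetoxy member, -34.7 kcal/mol, are about the same. A second pair of barriers completes the comparison: the barrier in electronic energy above the reactant at its lowest located minimum at B3LYP-D3(BJ)/def2-SVP in the gas phase for the acetoxy member, 6.9 kcal/mol, is lower than that for the tert-butyl member, 9.3 kcal/mol.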